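Look at the bonds that have to be made and broken in `COc1ccc[c:5]([O:7]/[C:1](C)=[N:8]/C)c1>>COc1ccc[c:5]([N:8](C)[C:1](C)=[O:7])c1`: C5-N8 forms and C5-O7 breaks. Is that all? Take the reactant, on the left. C1 carries a methyl group, a double bond to N8 and a single bond to O7. N8 carries a second methyl group, and O7 is tied to C5, a carbon of the benzene ring. Now take the product, on the right. N8 has three single bonds, to its methyl group, to C1 and to C5, while C1 has a double bond to O7. So two further bonds change their order: O7-C1 rises to a double bond, and C1-N8 drops to a single bond.

Which parts stay out of all this? The methyl group on C1 stays on C1, and the methyl group on N8 stays on N8. The methoxy group stays on its ring carbon, with one ring carbon between that position and C5. No bond to hydrogen is made or broken. Both structures are neutral as drawn, with no formal charge on any atom, and one molecule gives one molecule: nothing comes in from outside and nothing leaves.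

What kind of change is it, then? O7, C1 and N8 stay linked as a chain of three atoms from reactant to product, and the ring passes from the oxygen end of that chain to the nitrogen end. The imidate on the left becomes an amide on the right. You can say it in one line: a ring carbon exchanges an oxygen neighbour for a nitrogen neighbour. How high is the pass between these two structures?

Energies are electronic, at B3LYP-D3(BJ)/def2-SVP; the barrier is counted from the minimum at the reactant end of the path; each number in a solvent rests on single points at the gas-phase geometries and is set against the gas phase; 0.5 kcal/mol or less counts as about the same. The calculation assigns this step a barrier of 41.4 kcal/mol in the gas phase. Acetonitrile lowers the barrier by 4.0 kcal/mol in the conductor-like model and lowers it by 4.4 kcal/mol in SMD. Toluene lowers the barrier by 2.1 kcal/mol in the conductor-like model and lowers it by 2.3 kcal/mol in SMD. Of the two solvents in the conductor-like model, acetonitrile gives the lower barrier, by 1.9 kcal/mol. By charge is meant the IAO charge. The labelled atoms are C5, the ring carbon; O7, the oxygen on it in the reactant; C1, the carbon bearing a methyl group; and N8, the nitrogen bearing the other methyl group: at them C5-N8 forms, C5-O7 breaks, O7-C1 rises to a double bond and C1-N8 drops to a single bond. Signs aside, the labelled atoms bear about as much charge at the transition state as at the reactant end of the path. Of every 100 steps computed alike whose labelled atoms bear about as much charge, signs aside, at the transition state, acetonitrile in the conductor-like model lowers the barrier in 48, leaves it about the same in 35 and raises it in 17: this step is one of the 48 with the lower barrier; in SMD acetonitrile lowers this step's barrier.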